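`O=[C:5]1[O:3][CH2:4][C@H:7]1c1ccccn1`

The bonds to account for are C7-C5, C4-O3, C7-C4 and O3-C5, and all four stand in this drawing: `O=[C:5]1[O:3][CH2:4][C@H:7]1c1ccccn1>>O=[C:5]=[O:3].c1ccc([CH:7]=[CH2:4])nc1`. The step drawn here, read from left to right, is a loss of carbon dioxide from a beta-lactone ([2+2] cycloreversion to an alkene). As a synthetic chemist I start by sorting out what goes in and what comes out. The starting material is `O=[C:5]1[O:3][CH2:4][C@H:7]1c1ccccn1`, and the products are `O=[C:5]=[O:3]` and `[CH2:4]=[CH:7]c1ccccn1`. The starting material holds a four-membered ring, and that ring is a cyclic ester. Walking round it from the carbonyl carbon, I meet C5, then O3, then C4, then C7, and C7 is bonded back to C5.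

Two bonds break: C7-C5 and C4-O3. They are opposite sides of the ring, so cutting both leaves two fragments. One fragment holds C5, O3 and the carbonyl oxygen. The other holds C4, C7 and the pyridine ring. O3-C5 rises to a double bond, and C7-C4 rises to a double bond. Neither of these two joins atoms that started apart: each pair is already bonded in the starting material.

Next comes what each reacting atom carries. C5 bears the carbonyl oxygen, which stays on it and ends up as the other oxygen of `O=[C:5]=[O:3]`. O3 bears nothing beyond its bonds to C5 and C4. C4 is a plain methylene, with two hydrogens and no other group. C7 is the substituted ring carbon: it bears one hydrogen and a pyridine ring, attached through the ring carbon next to the pyridine nitrogen. That places the nitrogen two bonds away from C7. The pyridine ring carries no further substituent, and none of its bonds stands among those that change. C7 is also the stereocentre as drawn. In `[CH2:4]=[CH:7]c1ccccn1`, C7 is an alkene carbon that still holds its hydrogen and the pyridine ring, and C4 is the terminal methylene of the vinyl group, so the stereocentre is gone.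

A bond's progress is the share made of its change in Wiberg bond order from end to end of the path; the energies, electronic, in the gas phase, at B3LYP-D3(BJ)/def2-SVP, count from the minimum at the reactant end of the path. The barrier comes to 36.6 kcal/mol, the reaction energy to -18.2 kcal/mol. At the saddle point C7-C5 measures 1.89 Å (bond order 0.45) and C4-O3 measures 2.01 Å (bond order 0.31). On the mean the two breaking bonds have come 59% of their way at the saddle point; the 142 steps of its class computed alike show a median of 59%, eight of ten between 57% and 60%: this step lies at that median. Cut in two at their median reaction energy, -14.7 kcal/mol, these steps stand so: the more downhill half has its saddle points at a median of 59%, the other half at 59%: within a point of each other: in this class the two halves do not part; this step is of the more downhill half. From class to class: of the 87 classes computed alike, the third whose median reaction energies are the most downhill (-107.9 kcal/mol to -31.5 kcal/mol) has its classes' saddle points at a median of 27%, the middle third 39%, the third at the uphill end (-9.5 kcal/mol to +39.7 kcal/mol) 51%; this step's class, at -14.7 kcal/mol, is of the middle third; for related steps textbooks know this direction, the more downhill the earlier the saddle point, as the Hammond postulate. In 0 of every 100 steps of this step's class the bond that stands in C7-C5's place is further along at the saddle point than the one in C4-O3's, in 98 the other way round; in 2 the two are level or no call can be made; for this step no call can be made. In this step's class the bonds have come within 2 points of the class's median in eight of ten or more of the steps: so much to allow for on a next step of the class.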